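How far does the barrier of this step differ from one level of theory to another?

Let us begin with the drawing: `FC(F)/[CH:2]=[CH:6]/[CH:3]=[CH:1]/CCC[CH:5]=[CH2:9]>>FC(F)[C@H:2]1[CH2:9][C@@H:5]2CCC[C@H:1]2[CH:3]=[CH:6]1`. Read the reactant along its chain. C2 bears the difluoromethyl group and stands at one end of the conjugated run of C2, C6, C3 and C1. C1, at the other end of that run, carries a tether of three methylene groups that leads to C5. C5 is joined by a double bond to C9, a methylene end. Two bonds form, C1-C5 and C2-C9. C3-C6 rises to a double bond, while C1-C3, C6-C2 and C5-C9 each drop to a single bond. The product holds a six-membered ring fused to a five-membered ring.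

As drawn, from left to right, this step is an intramolecular Diels-Alder reaction.

The saddle point and the minima on both sides were optimised at B3LYP-D3(BJ)/def2-SVP, and at the saddle point the ring fusion is trans. Every other level is a single point on those structures. Which way does the barrier shift at each of them, and by how much? How high does it then stand at each level, and what reaction energy goes with each?

From here on, unless something else is named, barriers are counted from the reactant at its lowest located minimum and given in electronic energy, in the gas phase, at B3LYP-D3(BJ)/def2-SVP.

Start with the level that differs from the geometry's own in the basis set alone. For this saddle point, with B3LYP-D3(BJ)/def2-SVP as the reference, B3LYP-D3(BJ)/def2-TZVP//B3LYP-D3(BJ)/def2-SVP gives a barrier, counted from the reactant at its lowest located minimum, that is 3.3 kcal/mol higher, in electronic energy in the gas phase. Next comes a level with a different functional on that same basis set. For the same saddle point, with B3LYP-D3(BJ)/def2-SVP as the reference, M06-2X/def2-TZVP//B3LYP-D3(BJ)/def2-SVP gives a barrier, counted from the reactant at its lowest located minimum, that is 4.8 kcal/mol higher, in electronic energy in the gas phase. The remaining level has a different functional and a basis set of another family. Here, with B3LYP-D3(BJ)/def2-SVP as the reference, ωB97X-D/6-311+G(d,p)//B3LYP-D3(BJ)/def2-SVP gives a barrier, counted from the reactant at its lowest located minimum, that is 5.4 kcal/mol higher, in electronic energy in the gas phase.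

Now the barriers themselves, in the same order of levels. In the calculation, the barrier in electronic energy above the reactant at its lowest located minimum in the gas phase, always with the saddle point and the minima on both sides as optimised at B3LYP-D3(BJ)/def2-SVP, comes to 22.6 kcal/mol at B3LYP-D3(BJ)/def2-SVP, 25.9 kcal/mol at B3LYP-D3(BJ)/def2-TZVP, 27.4 kcal/mol at M06-2X/def2-TZVP and 28.0 kcal/mol at ωB97X-D/6-311+G(d,p).

The reaction energies remain, taken in that order too. For the step from reactant to product, the calculation has a -33.3 kcal/mol reaction energy between the reactant and the product, each at its lowest located minimum, in electronic energy at B3LYP-D3(BJ)/def2-SVP in the gas phase. Next in the series comes a -25.6 kcal/mol reaction energy between the reactant and the product, each at its lowest located minimum, in electronic energy at B3LYP-D3(BJ)/def2-TZVP//B3LYP-D3(BJ)/def2-SVP in the gas phase. Then stands a -32.6 kcal/mol reaction energy between the reactant and the product, each at its lowest located minimum, in electronic energy at M06-2X/def2-TZVP//B3LYP-D3(BJ)/def2-SVP in the gas phase. The series ends with a -36.0 kcal/mol reaction energy between the reactant and the product, each at its lowest located minimum, in electronic energy at ωB97X-D/6-311+G(d,p)//B3LYP-D3(BJ)/def2-SVP in the gas phase.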